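Let us start with what is drawn. We have `C/[N:7]=[C:5](C)/[C:6](N)=[CH:2]\N` and `C/[N:7]=[C:5](C)/[C:6](N)=[CH:2]\O`, two open chains that run from the imine nitrogen N7 through C5 and C6 to the terminal carbon C2. C5 bears a methyl group, C6 an amino group, N7 a methyl group. The one thing that varies is the group on C2: amino in one member, hydroxy in the other. It sits directly on an atom that takes on a bond. The new bond C2-N7 forms, C6-C2 drops to a single bond, C6-C5 rises to a double bond and C5-N7 drops to a single bond. The reacting atoms make a ring of four atoms at the transition state, and the amino product is `CC1=C(N)[C@H](N)N1C`.

What would one say from the drawings alone? The forecaster reasoned that both groups feed a lone pair into the chain and that this conjugation would be given up once C2 turns toward N7. It reasoned that the amino group would steady the open chain to a greater degree, so that a greater debt should fall due on the way up. The forecaster expected the hydroxy member to have the lower barrier, by a gap of a few units.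

Before any energy, our convention: what follows is electronic energy at ωB97M-V/def2-TZVP on geometries from B3LYP-D3(BJ)/def2-SVP in the gas phase wherever nothing else is named, with each barrier counted from the minimum at the reactant end of the path. On which member comes first, the blind forecast that the hydroxy member would have the lower barrier does not hold: the barrier in electronic energy above the minimum at the reactant end of the path at ωB97M-V/def2-TZVP//B3LYP-D3(BJ)/def2-SVP in the gas phase for the hydroxy member, 55.5 kcal/mol, is higher than that for the amino member, 47.1 kcal/mol. For the size of the separation, the blind forecast of 2.5 kcal/mol for the gap by which the hydroxy member would lie below the other, both barriers taken in electronic energy above the minimum at the reactant end of the path at ωB97M-V/def2-TZVP//B3LYP-D3(BJ)/def2-SVP in the gas phase, came out 10.9 kcal/mol too large. Put as one difference, the barrier in electronic energy above the minimum at the reactant end of the path at ωB97M-V/def2-TZVP//B3LYP-D3(BJ)/def2-SVP in the gas phase of the hydroxy member lies 8.4 kcal/mol above that of the amino member.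

Now we look at each saddle point. The varied group stands on C2, and the bond to ask about is C2-N7. In the optimised structures, C2-N7 at the transition state of the hydroxy member, 2.12 Å, is shorter than that bond at the transition state of the amino member, 2.18 Å. As for the place along the path, the transition state of the amino member is early, while the transition state of the hydroxy member is central.

Where does each closure end? Between the two minima, the reaction energy in electronic energy between the minima at the two ends of the path at ωB97M-V/def2-TZVP//B3LYP-D3(BJ)/def2-SVP in the gas phase for the amino member, 17.5 kcal/mol, is lower than that for the hydroxy member, 21.4 kcal/mol.

One more look, at the level of the geometries themselves. There the amino chain shows a barrier of 47.3 kcal/mol in electronic energy above the minimum at the reactant end of the path at B3LYP-D3(BJ)/def2-SVP in the gas phase for the amino member. The hydroxy chain comes to a barrier of 57.9 kcal/mol in electronic energy above the minimum at the reactant end of the path at B3LYP-D3(BJ)/def2-SVP in the gas phase for the hydroxy member.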